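On seeing `C[N:9](N)[C:1](C)(C)[NH:4][OH:7]` and `C[N:9](N)[NH:4][C:1](C)(C)[OH:7]` side by side, the forecaster thought of an exchange of two groups across the retained bond between C1 and N4. The drawn structures say as much. N9 is bonded to C1 in the reactant and to N4 in the product, and O7 makes the opposite journey, from N4 to C1. C1-N9 breaks and N4-O7 breaks; N9-N4 forms and C1-O7 forms. The four reacting atoms close a ring of four atoms at the transition state.

The forecaster reasoned that a four-center arrangement forces poor orbital overlap, so that the barrier should stand above those of ordinary substitutions or additions. It reasoned further that several features would soften the climb. The nitrogen-oxygen bond of the hydroxylamine was thought to be weak and polarized, so that stretching it should cost comparatively little. The lone pair on N9 was expected to attack N4 from within as the oxygen departs, so that the new nitrogen-nitrogen bond would be partly made at the saddle point. The two methyl groups on C1 were expected to support positive charge at that carbon. As to the place of the saddle point, the forecaster argued that the release of energy in trading a weak bond for a stronger one should pull it toward the reactant side, and that the need to break two bonds in a small ring should keep it near the middle. From this reasoning came a guess for the barrier, guesses for the stretched nitrogen-oxygen distance and the forming nitrogen-nitrogen distance, and a guess on the character of the transition state.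

The geometry comes first. In the optimised reactant the hydroxylamine bond shows an N4-O7 distance of 1.41 Å at the reactant end of the path. At the saddle point the calculation finds an N4-O7 distance of 2.09 Å at the transition state. For this breaking bond, the forecast of 1.95 Å for N4-O7 came out 0.14 Å too short, which counts as a hit. The new link between the two nitrogen atoms shows an N9-N4 distance of 1.80 Å, against an N9-N4 distance of 1.40 Å at the product end of the path. The blind forecast of 1.75 Å for N9-N4 at the transition state came out 0.05 Å too short, which counts as a hit. The remaining two sides of the ring are a C1-N9 distance of 1.78 Å and a C1-O7 distance of 2.12 Å.

How far each bond has come is a question of bond orders, and a convention is needed: bond orders are Wiberg bond orders in the IAO basis and charges are IAO charges, at B3LYP-D3(BJ)/def2-SVP. By that count, N4-O7 has made 73% of its change in bond order at the transition state, and N9-N4 has made 53% of its change in bond order. On the carbon side of the ring, C1-N9 has made 47% of its change in bond order, and C1-O7 has made 19% of its change in bond order. Across the ring, on average the four forming and breaking bonds stand at 48% of their change in bond order. Regarding the place of the saddle point on the path, the blind forecast that the transition state would be central holds: the saddle point is central.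

The oxygen atom in transit carries -0.45 e on O7 at the reactant end of the path and -0.78 e on O7 at the transition state. The carbon that receives it carries 0.23 e on C1 at the reactant end of the path and 0.35 e on C1 at the transition state.

There remains the height of the climb, and for it a statement of convention: unless something else is named, an energy here is an electronic energy at M06-2X/def2-TZVP on geometries from B3LYP-D3(BJ)/def2-SVP in the gas phase, and a barrier is counted from the minimum at the reactant end of the path. The step has a reaction energy of -20.1 kcal/mol in electronic energy between the minima at the two ends of the path at M06-2X/def2-TZVP//B3LYP-D3(BJ)/def2-SVP in the gas phase. The computed path leads over a barrier in electronic energy above the minimum at the reactant end of the path at M06-2X/def2-TZVP//B3LYP-D3(BJ)/def2-SVP in the gas phase that comes to 78.4 kcal/mol. On the height, the blind forecast of 42.0 kcal/mol for the barrier in electronic energy above the minimum at the reactant end of the path at M06-2X/def2-TZVP//B3LYP-D3(BJ)/def2-SVP in the gas phase came out 36.4 kcal/mol too low.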